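Question: in the reaction `O=[C:8]1[CH:6]=[C:1](c2ccco2)[C@@H:5]1Cl>>O=[C:8]=[CH:6]/[C:1](c1ccco1)=[CH:5]/Cl`, which bonds change, and how high is the barrier of this step?

The reactant is a four-membered ring made of carbon alone, with a ketone carbonyl and one double bond in the ring. C8 is the carbonyl carbon. Its two ring neighbours are C6, which bears one hydrogen, and C5, which bears one hydrogen and the chlorine. C1 is joined to C6 by the ring double bond and to C5 by a single bond, and it carries the furan ring, attached through the furan carbon next to the furan oxygen. The chlorine therefore stands on a stereocentre that is bonded to the carbonyl carbon on one side and to the furan-bearing carbon on the other.

The product `O=[C:8]=[CH:6]/[C:1](=[CH:5]/Cl)c1ccco1` has lost the four-membered ring and is an open chain running C8, C6, C1, C5. At one end of that chain, C8 holds the oxygen and has two double bonds, which makes a ketene unit. At the other end, C5 holds the chlorine and one hydrogen. Comparing the two drawings gives the bond changes. C8-C5 breaks. C8-C6 rises to a double bond. C1-C5 rises to a double bond. C6-C1 drops to a single bond. One bond therefore breaks, three change their order, and no two atoms become newly joined. Drawn as curved arrows, the pair between C8 and C5 passes to the link between C5 and C1, and the pair of the ring double bond passes to the link between C6 and C8. C5 is no longer a stereocentre in the product, and the drawing fixes the geometry of its double bond. The furan ring carries no label, and none of its bonds stands among the changes.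

How high is the pass for this ring opening?

Each number in a solvent rests on single points at the gas-phase geometries, in electronic energy at B3LYP-D3(BJ)/def2-SVP, and is set against the gas phase; the barrier is counted from the minimum at the reactant end of the path; up to 0.5 kcal/mol counts as about the same.

The calculation gives the ring opening a barrier of 22.8 kcal/mol in the gas phase.

In acetonitrile the conductor-like model raises the barrier by 2.2 kcal/mol and SMD raises it by 2.8 kcal/mol.

In toluene the conductor-like model raises the barrier by 1.2 kcal/mol and SMD raises it by 1.9 kcal/mol.

Acetonitrile leaves the barrier 1.0 kcal/mol above where toluene leaves it, both in the conductor-like model.

By charge is meant the IAO charge.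

The labelled atoms are the ring carbons C8, C6, C1 and C5 as drawn, and at them C8-C5 breaks, C8-C6 and C1-C5 rise to double bonds, and C6-C1 drops to a single bond.

Signs aside, the labelled atoms bear 0.23 e more charge at the transition state than at the reactant end of the path.

Take 100 steps computed alike whose labelled atoms bear over 0.10 e more charge, signs aside, at the transition state: acetonitrile in the conductor-like model lowers the barrier in 64 of them, leaves it about the same in 21 and raises it in 15; this step is among the 15 with the higher barrier; in SMD acetonitrile raises this step's barrier.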